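`O=[N+]([O-])c1ccc(/[CH:3]=[CH:2]\[O:5][CH2:6][CH:1]=[CH2:9])cc1`

How high is the barrier of this rearrangement, and which number should I quote when I name it?

Start with what the drawing shows. C3 carries a benzene ring with a nitro group on its opposite side, and C3 is double-bonded to C2. C2 holds O5, and O5 holds C6, the methylene end of an allyl group whose double bond joins C1 and C9. The step as drawn is `O=[N+]([O-])c1ccc(/[CH:3]=[CH:2]\[O:5][CH2:6][CH:1]=[CH2:9])cc1>>O=[N+]([O-])c1ccc([C@H:3]([CH2:9][CH:1]=[CH2:6])[CH:2]=[O:5])cc1`.

The C3-C9 bond forms and the O5-C6 bond breaks. C2-O5 rises to a double bond, C6-C1 rises to a double bond, C3-C2 drops to a single bond and C1-C9 drops to a single bond.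

The step drawn here, read from left to right, is a Claisen-type [3,3]-sigmatropic rearrangement of an allyl vinyl or allyl aryl ether, sulfide or amine.

At the transition state the reacting atoms form a ring of six atoms in a boat shape, lying roughly as in the boat form of cyclohexane.

The forecaster reasoned that a boat should lie above a chair because of eclipsing and poorer overlap between the forming and breaking bonds. The forecaster judged that this penalty should come on top of the usual barrier for a chair. It reasoned that the nitro group should lower the barrier modestly. It expected a clearly exothermic reaction because an enol ether would give an aldehyde with a strong carbonyl bond.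

Now fix the convention: the level is ωB97M-V/def2-TZVP//B3LYP-D3(BJ)/def2-SVP in the gas phase, the energies are given in electronic energy and a barrier is counted from the reactant at its lowest located minimum, unless something else is named. In the calculation, the step has a barrier of 36.9 kcal/mol in electronic energy above the reactant at its lowest located minimum at ωB97M-V/def2-TZVP//B3LYP-D3(BJ)/def2-SVP in the gas phase. For the height of the climb, the blind forecast of 33.0 kcal/mol for the barrier in electronic energy above the reactant at its lowest located minimum at ωB97M-V/def2-TZVP//B3LYP-D3(BJ)/def2-SVP in the gas phase came out 3.9 kcal/mol too low.

That is one number of several, so let us go through the kinds of energy in turn. Zero-point energy is the vibrational energy that a molecule keeps even in its lowest state. With that term included, the step shows a barrier of 35.1 kcal/mol in electronic energy with zero-point energy above the reactant at its lowest located minimum at ωB97M-V/def2-TZVP//B3LYP-D3(BJ)/def2-SVP in the gas phase. At B3LYP-D3(BJ)/def2-SVP in the gas phase, electronic energy with zero-point energy in place of electronic energy lowers the barrier, counted from the reactant at its lowest located minimum, by 1.8 kcal/mol.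

Enthalpy comes next, with a barrier of 34.8 kcal/mol in enthalpy above the reactant at its lowest located minimum at ωB97M-V/def2-TZVP//B3LYP-D3(BJ)/def2-SVP in the gas phase. At B3LYP-D3(BJ)/def2-SVP in the gas phase, enthalpy in place of electronic energy lowers the barrier, counted from the reactant at its lowest located minimum, by 2.1 kcal/mol.

Free energy brings us to a barrier of 36.7 kcal/mol in free energy (harmonic, 1 atm) above the reactant at its lowest located minimum at ωB97M-V/def2-TZVP//B3LYP-D3(BJ)/def2-SVP in the gas phase. At B3LYP-D3(BJ)/def2-SVP in the gas phase, free energy (harmonic, 1 atm) in place of electronic energy moves the barrier, counted from the reactant at its lowest located minimum, by 0.2 kcal/mol: the two values count as about the same. Treating the low modes differently gives a barrier of 35.9 kcal/mol in free energy (low modes after Grimme, 1 atm) above the reactant at its lowest located minimum at ωB97M-V/def2-TZVP//B3LYP-D3(BJ)/def2-SVP in the gas phase. The other standard state gives a barrier of 36.7 kcal/mol in free energy (harmonic, 1 M) above the reactant at its lowest located minimum at ωB97M-V/def2-TZVP//B3LYP-D3(BJ)/def2-SVP in the gas phase. With both choices made, the step has a barrier of 35.9 kcal/mol in free energy (low modes after Grimme, 1 M) above the reactant at its lowest located minimum at ωB97M-V/def2-TZVP//B3LYP-D3(BJ)/def2-SVP in the gas phase.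

From where does the count begin? The minimum at the reactant end of the path is a starting point of its own, and from there the step has a barrier of 32.1 kcal/mol in electronic energy above the minimum at the reactant end of the path at ωB97M-V/def2-TZVP//B3LYP-D3(BJ)/def2-SVP in the gas phase.

Where does the step lead? The path has a reaction energy that comes to -17.2 kcal/mol in electronic energy between the minima at the two ends of the path at ωB97M-V/def2-TZVP//B3LYP-D3(BJ)/def2-SVP in the gas phase. The same path also shows a reaction energy that comes to -14.8 kcal/mol in electronic energy between the minima at the two ends of the path at B3LYP-D3(BJ)/def2-SVP in the gas phase. The calculation reaches a reaction energy that comes to -14.1 kcal/mol in electronic energy between the reactant and the product, each at its lowest located minimum at ωB97M-V/def2-TZVP//B3LYP-D3(BJ)/def2-SVP in the gas phase. The blind forecast of -20.0 kcal/mol for the reaction energy in electronic energy between the reactant and the product, each at its lowest located minimum at ωB97M-V/def2-TZVP//B3LYP-D3(BJ)/def2-SVP in the gas phase came out 5.9 kcal/mol too low.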